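The forecaster saw the two structures, the bonds that change, the level and the medium. Every number of the calculation stayed hidden from it. The reaction as drawn is `CC(C)[N:8]=[N+:3]=[N-:6].COC[C:1]#[CH:2]>>COC[c:1]1[n:8](C(C)C)[n:3][n:6][cH:2]1`. The step drawn here, read from left to right, is a 1,3-dipolar cycloaddition of an azide to an alkyne. Partner A is `CC(C)[N:8]=[N+:3]=[N-:6]`, which bears N3, N6 and N8, and partner B is `[CH:2]#[C:1]COC`, which bears C1 and C2. Read off the drawing, N8 bears the isopropyl group and N3 stands in the middle of the azide chain, with N6 at its free end. C1 bears the methoxymethyl group, and C2 is the terminal alkyne carbon with its hydrogen. Two bonds form, N8-C1 and N6-C2, and a ring of five atoms closes that runs through C1, N8, N3, N6 and C2. In the product the isopropyl group and the methoxymethyl group stand on neighbouring ring atoms.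

The forecaster reasoned that neither partner was strongly activated. It argued that the side chain of the alkyne would withdraw electrons only weakly and that the alkyl group of the azide would offer no conjugation. It expected a modest frontier-orbital interaction. It also expected the isopropyl group and the methoxymethyl group to add to the barrier as N8-C1 pushed them toward each other. The forecaster expected the free energy barrier above the complex of the two partners to include lost rotational and translational freedom as well. The forecaster mistook N6 for the more nucleophilic end of the azide, which is in fact the substituted nitrogen, N8. It expected N6-C2 to be the shorter of the two contacts at the transition state. N8-C1 was expected to be the longer contact because the two side groups would stand close to each other there. The forecaster pictured both forming bonds still beyond their final lengths, with the alkyne already bent and the azide already kinked. It concluded that the transition state would be central.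

The calculation reaches a saddle point with a single imaginary frequency of 416i cm-1, and the path runs in one stage. For the bond between the two atoms that carry the side groups, the optimised structure has N8-C1 at 2.20 Å at the transition state. The forecast of 2.30 Å for N8-C1 came out 0.10 Å too long, which counts as a hit. The other forming bond appears as N6-C2 at 2.15 Å. The forecast of 2.15 Å for N6-C2 came out exactly right, which counts as a hit.

The energetic account comes next. The setting, unless another is named: free energy (harmonic, 1 atm), ωB97M-V/def2-TZVP//B3LYP-D3(BJ)/def2-SVP, the gas phase, with a barrier measured from the complex of the two partners. Between the frontier orbitals of the two partners, the gap from the HOMO of partner A to the LUMO of partner B at B3LYP-D3(BJ)/def2-SVP, 7.5 eV, is larger than the gap from the HOMO of partner B to the LUMO of partner A at B3LYP-D3(BJ)/def2-SVP, 6.7 eV. Reaching the saddle point divides into distortion and interaction: the 17.9 kcal/mol of electronic energy to distort partner A, the 7.9 kcal/mol of electronic energy to distort partner B and the electronic interaction energy of -15.6 kcal/mol between them add up to the barrier of 10.2 kcal/mol in electronic energy above the separated molecules at B3LYP-D3(BJ)/def2-SVP in the gas phase. The step as a whole carries a -65.0 kcal/mol reaction energy between the minima at the two ends of the path, in free energy (harmonic, 1 atm) at ωB97M-V/def2-TZVP//B3LYP-D3(BJ)/def2-SVP in the gas phase. For the ascent from the complex of the two partners, the calculation arrives at a barrier that comes to 24.4 kcal/mol above the complex of the two partners, in free energy (harmonic, 1 atm) at ωB97M-V/def2-TZVP//B3LYP-D3(BJ)/def2-SVP in the gas phase. The blind forecast of 27.0 kcal/mol for the barrier in free energy (harmonic, 1 atm) above the complex of the two partners at ωB97M-V/def2-TZVP//B3LYP-D3(BJ)/def2-SVP in the gas phase came out 2.6 kcal/mol too high.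

Charges are IAO charges and bond orders are Wiberg bond orders in the IAO basis, at B3LYP-D3(BJ)/def2-SVP. How far have the bonds come at the saddle point? The new ring, for comparison, has N8-C1 at 1.36 Å at the product end of the path and N6-C2 at 1.36 Å. The two new contacts carry a bond order of 0.26 for N8-C1 at the transition state and a bond order of 0.32 for N6-C2. Inside the partners the calculation has a bond order of 1.48 for N8-N3, a bond order of 2.08 for N3-N6 and a bond order of 2.54 for C1-C2. N8-C1 has covered 21% of the way to its product bond order, and N6-C2 has covered 23% of the way to its product bond order. On average the two forming bonds stand at 22% of their change in bond order, and at the transition state, N6-C2 and N8-C1 are about equally far along. The step has a synchronicity of 0.95 at the transition state. The blind forecast that the transition state would be central does not hold: the transition state is early.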